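For the step `FC(F)(F)/[CH:8]=[CH:6]/[CH:4]=[CH2:7].O=C1NC(=O)[CH:1]=[CH:9]1>>O=C1NC(=O)[C@H:1]2[C@@H:8](C(F)(F)F)[CH:6]=[CH:4][CH2:7][C@@H:9]12`, how high is the barrier, and what does the transition state look like?

Let us begin with the forecaster's first thought on seeing these structures: the forecaster reasoned that the cyclic imide would be a strong acceptor, and that donation from the diene would govern the step. We will come back to that line of thought once the molecules are in front of us.

The step drawn here, read from left to right, is a Diels-Alder reaction. Partner A is `[CH2:7]=[CH:4]/[CH:6]=[CH:8]/C(F)(F)F`, which bears C4, C6, C7 and C8, and partner B is `O=C1[CH:9]=[CH:1]C(=O)N1`, which bears C1 and C9. Partner A is a chain of four carbons in the order C8, C6, C4, C7, with the trifluoromethyl group on C8 and a methylene end at C7. Partner B holds C9-C1 as its double bond, in a five-membered ring with two carbonyl groups and a nitrogen. Reading the drawing, C7-C9 forms and C8-C1 forms, which closes a new six-membered ring. Along the chain, C4-C6 rises to a double bond, while C7-C4 and C6-C8 each drop to a single bond. C9-C1 drops to a single bond as well. The path followed here is the endo one.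

Now back to the forecast. The forecaster reasoned that the trifluoromethyl group would pull electron density away from the diene. It reasoned that the diene would then be a poorer donor than the bare hydrocarbon, and that the barrier should sit above that of a plain diene with this dienophile. The diene would also have to adopt the s-cis arrangement, and that should cost some free energy. Bringing two molecules together should cost entropy as well. The forecaster concluded that these costs would fix the free-energy barrier at a single estimate.

The two new bonds were expected to differ. C7 should be the more exposed end, and it should be the site where the donor character of the diene is least diminished. The forecaster reasoned that C7-C9 would be the more advanced bond. The C8 end should lag, since the trifluoromethyl group would hinder and deactivate it. The forecaster judged both lengths to be those of a transition state midway along the path, and it concluded that the position would be central.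

Now for the calculation. Here the level is M06-2X/def2-TZVP//B3LYP-D3(BJ)/def2-SVP in the gas phase, energies are told in free energy (low modes after Grimme, 1 atm) and a barrier is measured from the separated molecules, save where something else is named. A good place to begin is a barrier that comes to 6.8 kcal/mol above the separated molecules, in electronic energy at B3LYP-D3(BJ)/def2-SVP in the gas phase. Next, the barrier in free energy (low modes after Grimme, 1 atm) above the separated molecules in the gas phase, always with the saddle point and the minima on both sides as optimised at B3LYP-D3(BJ)/def2-SVP, comes to 22.8 kcal/mol at B3LYP-D3(BJ)/def2-SVP, 34.7 kcal/mol at B3LYP/6-31G(d), 22.6 kcal/mol at B3LYP-D3(BJ)/6-31G(d), 28.5 kcal/mol at B3LYP-D3(BJ)/def2-TZVP and 29.7 kcal/mol at M06-2X/def2-TZVP. The blind forecast of 26.0 kcal/mol for the barrier in free energy (low modes after Grimme, 1 atm) above the separated molecules at M06-2X/def2-TZVP//B3LYP-D3(BJ)/def2-SVP in the gas phase was 3.7 kcal/mol too low.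

On the far side of the saddle point stands a -24.3 kcal/mol reaction energy between the separate, relaxed molecules of the two sides, in free energy (low modes after Grimme, 1 atm) at M06-2X/def2-TZVP//B3LYP-D3(BJ)/def2-SVP in the gas phase.

What does each partner pay to reach its shape at the saddle point? Partner A takes on an electronic distortion energy of partner A of 18.5 kcal/mol at B3LYP-D3(BJ)/def2-SVP in the gas phase, and partner B takes on an electronic distortion energy of partner B of 8.3 kcal/mol at B3LYP-D3(BJ)/def2-SVP in the gas phase. Against these stands an electronic interaction energy of -19.9 kcal/mol between the two distorted partners at the transition state at B3LYP-D3(BJ)/def2-SVP in the gas phase. The frontier orbitals come next: the gap from the HOMO of partner B to the LUMO of partner A at B3LYP-D3(BJ)/def2-SVP, 5.9 eV, is larger than the gap from the HOMO of partner A to the LUMO of partner B at B3LYP-D3(BJ)/def2-SVP, 4.3 eV.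

Let us look at the new bonds one at a time. The optimised structure has a C7-C9 distance of 2.23 Å at the transition state. The forecast of 2.18 Å for C7-C9 was 0.05 Å too short, which counts as a hit. The other new bond comes out with a C8-C1 distance of 2.31 Å. The forecast of 2.34 Å for C8-C1 was 0.03 Å too long, which counts as a hit. For reference, the finished ring has a C7-C9 distance of 1.54 Å at the product end of the path and a C8-C1 distance of 1.55 Å.

Distances are one measure, and bond orders are another. Bond orders are Wiberg bond orders in the IAO basis and charges are IAO charges, at B3LYP-D3(BJ)/def2-SVP. The saddle point shows a bond order of 0.34 for C7-C9 at the transition state and a bond order of 0.31 for C8-C1. Along the chain of partner A it shows a bond order of 1.50 for C7-C4, a bond order of 1.37 for C4-C6 and a bond order of 1.49 for C6-C8. The ring of partner B has a bond order of 1.47 for C9-C1.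

That leaves the look of the transition state, your second question. The path runs in one stage, and the saddle point carries a single imaginary frequency of 432i cm-1. On average the two forming bonds stand at 33% of their change in bond order at the transition state. The blind forecast that the transition state would be central does not hold: this is an early transition state.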